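Student: When these two molecules trade two hydrogens, where along the path does the top sit, and do the bonds change together?

Start with what the drawings show. One partner is `N[CH:1](O)[OH:3]`. Its carbon C1 carries an amino group, two hydroxyl groups and the hydrogen H1. One of those hydroxyl oxygens is O3, and it holds H3. The other partner is `C[C:5]#[N:7]`, in which C5 bears a methyl group and is triply bonded to N7. The products are `N[C:1](O)=[O:3]` and `C/[CH:5]=[N:7]/[H]`. Four bonds to hydrogen are involved. C1-H1 breaks and H1-C5 forms. O3-H3 breaks and H3-N7 forms. In the drawings C1-O3 rises to a double bond and C5-N7 drops to a double bond. The atoms C1, H1, C5, N7, H3 and O3 make up a ring of six atoms at the transition state.

What would one expect from the structures alone? The forecaster reasoned that the amino group and the hydroxyl groups on C1 should make H1 easy to give away. It reasoned also that the new carbon-oxygen double bond should help the donor side. The forecaster thought the cyano group would be a reluctant taker of both hydrogens, and it thought the methyl group on C5 would not help. The forecaster judged that the overall push should be small, so it expected a high barrier and a transition state near the middle of the path. The forecaster argued that C1-H1 should stretch before bonding to C5 builds up. The proton shift to N7 was expected to keep pace, so that both hydrogens would pass through a single transition state in one continuous event.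

Now walk the path. Two conventions are needed: energies are given in electronic energy at B3LYP-D3(BJ)/def2-SVP in the gas phase, unless something else is named, and a barrier is counted from the complex of the two partners. Also, by bond order is meant the Wiberg bond order in the IAO basis, by charge the IAO charge.

Look at the start of the stretch and ask where the two hydrogens stand between their old and new partners. The calculation gives that at 3% of the stretch of the path in which the bonds change the electronic energy at B3LYP-D3(BJ)/def2-SVP in the gas phase is 15.3 kcal/mol above the complex of the two partners, with H1-C5 at 1.90 Å (bond order 0.05), H3-N7 at 1.69 Å (0.12), C1-H1 at 1.10 Å (0.88), O3-H3 at 0.98 Å (0.75).

Next, look at the top of the path and compare each hydrogen's two contacts again. There, at 54% of that stretch the energy is 34.3 kcal/mol, with H1-C5 at 1.38 Å (bond order 0.42), H3-N7 at 1.34 Å (0.38), C1-H1 at 1.34 Å (0.48), O3-H3 at 1.15 Å (0.49).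

How high is that top? The calculation gives a barrier of 34.3 kcal/mol in electronic energy above the complex of the two partners at B3LYP-D3(BJ)/def2-SVP in the gas phase. On the same geometries the second method gives a barrier of 43.0 kcal/mol in electronic energy above the complex of the two partners at ωB97M-V/def2-TZVP//B3LYP-D3(BJ)/def2-SVP in the gas phase. On the height, the blind forecast of 36.0 kcal/mol for the barrier in electronic energy above the complex of the two partners at B3LYP-D3(BJ)/def2-SVP in the gas phase came out 1.7 kcal/mol too high, which counts as a hit.

Where does the top lie among the bond changes? On that question, the blind forecast that the transition state would be central holds: judged by how far the bond changes have come, the transition state is central.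

What about the two breaking bonds, one on carbon and one on oxygen? According to the calculation, along the path C1-H1 and O3-H3 change together.

On the sequence within the transfer of H1, the blind forecast that C1-H1 would change before H1-C5 along the path stays open: the calculation does not settle it.

Finally, on the course of the path as a whole, the forecast that the path would run in one stage holds: the path runs in one stage.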